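Two bonds have to be made in `C/[CH:2]=[N+:4]1\CCC(=O)[N-:8]1.[CH2:9]=[O:5]>>C[C@@H:2]1[N:4]2CCC(=O)[N:8]2[O:5][CH2:9]1`: C2-C9 and N8-O5. No bond has to be broken outright; C2-N4 drops to a single bond, and C9-O5 drops to a single bond. On the left, N4 carries a formal positive charge and N8, its neighbour in a five-membered ring, carries a formal negative charge. C2 bears a methyl group, and C9 is the carbon of the carbonyl partner. On the right both formal charges are gone, and C2, C9, O5, N8 and N4 stand in a second five-membered ring that shares N4 and N8 with the ring already drawn. The step drawn here, read from left to right, is a 1,3-dipolar cycloaddition of an azomethine imine to a carbonyl group. This way round is one of two ways in which these two partners could add; calculation alone does not settle which way such partners take in an experiment.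

What remains open for this one saddle point is a matter of numbers. How high is the barrier to joining C2 to C9 and N8 to O5? How far does that value differ from one level of theory to another, and what of the reaction energy?

The saddle point and the minima on both sides were optimised at B3LYP-D3(BJ)/def2-SVP, and every other level in this discussion is a single point on those structures. The setting, unless another is named: electronic energy, B3LYP-D3(BJ)/def2-SVP, the gas phase, with a barrier measured from the separated molecules. For the climb to the saddle point, the calculation gives an 11.7 kcal/mol barrier above the separated molecules, in electronic energy at B3LYP-D3(BJ)/def2-SVP in the gas phase. The step itself comes with a reaction energy that comes to 6.9 kcal/mol between the separate, relaxed molecules of the two sides, in electronic energy at B3LYP-D3(BJ)/def2-SVP in the gas phase.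

The next level, B3LYP-D3(BJ)/def2-TZVP, keeps the functional of the optimisation and changes the basis set. What is the barrier there? A single point on the optimised structures yields a 15.9 kcal/mol barrier above the separated molecules, in electronic energy at B3LYP-D3(BJ)/def2-TZVP//B3LYP-D3(BJ)/def2-SVP in the gas phase. For the two sides of the step, the computed figure is a reaction energy that comes to 12.9 kcal/mol between the separate, relaxed molecules of the two sides, in electronic energy at B3LYP-D3(BJ)/def2-TZVP//B3LYP-D3(BJ)/def2-SVP in the gas phase. Going from B3LYP-D3(BJ)/def2-SVP to B3LYP-D3(BJ)/def2-TZVP//B3LYP-D3(BJ)/def2-SVP, in electronic energy in the gas phase, raises the barrier, counted from the separated molecules, by 4.2 kcal/mol.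

The remaining level, ωB97X-D/def2-TZVP, keeps that basis set and replaces the functional. Its single point puts the saddle point at a 16.5 kcal/mol barrier above the separated molecules, in electronic energy at ωB97X-D/def2-TZVP//B3LYP-D3(BJ)/def2-SVP in the gas phase. The two sides of the step now stand at a reaction energy that comes to 6.2 kcal/mol between the separate, relaxed molecules of the two sides, in electronic energy at ωB97X-D/def2-TZVP//B3LYP-D3(BJ)/def2-SVP in the gas phase. Going from B3LYP-D3(BJ)/def2-SVP to ωB97X-D/def2-TZVP//B3LYP-D3(BJ)/def2-SVP, in electronic energy in the gas phase, raises the barrier, counted from the separated molecules, by 4.8 kcal/mol.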